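In `C[N+:5](C)([CH2:9][CH3:3])[CH-:7]C#N>>[CH2:3]=[CH2:9].C[N:5](C)[CH2:7]C#N`, which of the bonds H3-C7, H3-C3 and C9-N5 have to be made, which have to be broken, and what stands on each side? As drawn, from left to right, this step is an alpha',beta elimination of a free ammonium ylide over five centres, the ylide carbon taking the beta hydrogen, giving an alkene and a tertiary amine. H3-C7 is the new bond, and H3-C3 and C9-N5 are lost; C3-C9 rises to a double bond. The reactant `[CH3:3][CH2:9][N+:5](C)(C)[CH-:7]C#N` is a single molecule with formal charges on two neighbouring atoms: plus on N5, minus on C7. N5 carries two methyl groups, the ethyl group through C9, and C7. C7 carries one hydrogen and the cyano group. In the ethyl group, H3 stands on the terminal carbon C3, which has two further hydrogens, and C9 has two hydrogens. On the product side stand two separate neutral molecules. Ethene `[CH2:3]=[CH2:9]` consists of C3 and C9 with two hydrogens on each. The tertiary amine `C[N:5](C)[CH2:7]C#N` has N5 bearing two methyl groups and C7, and C7 now carries the former H3, its original hydrogen and the cyano group. The geometries come from B3LYP-D3(BJ)/def2-SVP and stay the same at both levels; a reaction energy is the difference between the separate, relaxed molecules of the two sides; the energies are electronic, in the gas phase. This step's reaction energy reads -21.5 kcal/mol at B3LYP/def2-SVP and -14.6 kcal/mol at B3LYP-D3(BJ)/def2-SVP: the reaction energy shifts by +6.9 kcal/mol. For this class (34 counted steps), the median shift is +7.7 kcal/mol and eight of ten fall between +6.8 kcal/mol and +7.9 kcal/mol; among those counted, this step lies inside that span. With a further step of this class in hand, the class's rule gives its reaction energy at B3LYP-D3(BJ)/def2-SVP as the one at B3LYP/def2-SVP plus 7.7 kcal/mol, give or take 0.9 kcal/mol, as far as that span reaches from the median; the margin is on the shift between the two levels alone, not on how accurate either level is. For this step the rule yields -21.5 kcal/mol plus 7.7 kcal/mol, that is -13.8 kcal/mol, where B3LYP-D3(BJ)/def2-SVP gives -14.6 kcal/mol, 0.8 kcal/mol away, inside the margin.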